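What number is "the barrier" of the step `CO[C:9]([CH:7]=[CH2:2])=[CH2:6].C[C:4](C)=[S:1]>>CO[C:9]1=[CH:7][CH2:2][S:1][C:4](C)(C)[CH2:6]1`, when one saddle point can be quoted in several ways?

Two bonds form: C6-C4 joins one methylene end of the diene to the thiocarbonyl carbon, and C2-S1 joins the other methylene end to the sulfur. C4-S1 drops to a single bond, as do C7-C2 and C6-C9, while C9-C7 rises to a double bond. C9 carries the methoxy group throughout, and C4 keeps its two methyl groups. The product `COC1=CCSC(C)(C)C1` is a six-membered ring containing sulfur, with the methoxy group on its remaining double bond. As drawn, from left to right, this step is a hetero-Diels-Alder reaction of a diene with a thiocarbonyl compound.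

How high is the barrier of this step? In which kind of energy is it counted, and from which zero? For a start, unless something else is named, an energy here is an electronic energy at ωB97M-V/def2-TZVP on geometries from B3LYP-D3(BJ)/def2-SVP in the gas phase and a barrier is counted from the separated molecules. The saddle point of this step stands at a barrier of 14.4 kcal/mol above the separated molecules, in electronic energy at ωB97M-V/def2-TZVP//B3LYP-D3(BJ)/def2-SVP in the gas phase.

What does each further term in the energy do to this number? Zero-point energy comes next, with a barrier of 16.1 kcal/mol above the separated molecules, in electronic energy with zero-point energy at ωB97M-V/def2-TZVP//B3LYP-D3(BJ)/def2-SVP in the gas phase. Enthalpy gives a barrier of 15.3 kcal/mol above the separated molecules, in enthalpy at ωB97M-V/def2-TZVP//B3LYP-D3(BJ)/def2-SVP in the gas phase. The harmonic free energy comes to a barrier of 29.3 kcal/mol above the separated molecules, in free energy (harmonic, 1 atm) at ωB97M-V/def2-TZVP//B3LYP-D3(BJ)/def2-SVP in the gas phase. A separate treatment of the low modes yields a barrier of 29.6 kcal/mol above the separated molecules, in free energy (low modes after Grimme, 1 atm) at ωB97M-V/def2-TZVP//B3LYP-D3(BJ)/def2-SVP in the gas phase. The standard state of a free energy for dissolved molecules is the fixed reference concentration at which each species is taken to stand. A change of standard state gives a barrier of 27.4 kcal/mol above the separated molecules, in free energy (harmonic, 1 M) at ωB97M-V/def2-TZVP//B3LYP-D3(BJ)/def2-SVP in the gas phase. With the low modes treated separately, the same change gives a barrier of 27.7 kcal/mol above the separated molecules, in free energy (low modes after Grimme, 1 M) at ωB97M-V/def2-TZVP//B3LYP-D3(BJ)/def2-SVP in the gas phase.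

Where does the count start? Up to this point every count began at the separated molecules. The two partners also form a complex, and that complex offers a second zero. From it the calculation counts a barrier of 15.3 kcal/mol above the complex of the two partners, in electronic energy at ωB97M-V/def2-TZVP//B3LYP-D3(BJ)/def2-SVP in the gas phase. The free energy from this zero, on the same standard state as before, is a barrier of 20.4 kcal/mol above the complex of the two partners, in free energy (harmonic, 1 M) at ωB97M-V/def2-TZVP//B3LYP-D3(BJ)/def2-SVP in the gas phase.

How far apart do the two zeros lie? Counted from the complex of the two partners the barrier in electronic energy at B3LYP-D3(BJ)/def2-SVP in the gas phase is 2.4 kcal/mol higher than counted from the separated molecules. The depth of the complex is no sharp number here: in a double-zeta basis close partners borrow each other's basis functions, and that lowers both the complex and the transition state by a few kcal/mol against the separated molecules.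

Where does the step lead? The step has a reaction energy of -28.1 kcal/mol between the minima at the two ends of the path, in electronic energy at B3LYP-D3(BJ)/def2-SVP in the gas phase. The step has a reaction energy of -31.1 kcal/mol between the minima at the two ends of the path, in electronic energy at ωB97M-V/def2-TZVP//B3LYP-D3(BJ)/def2-SVP in the gas phase.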